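The left side of `CN(C)C(=O)[CH:4]=[N+:9]=[N-:2].C1[CH:6]=[CH:1]1>>CN(C)C(=O)[C@@H:4]1[N:9]=[N:2][C@H:1]2C[C@@H:6]12` puts a dimethylamide group, attached through its carbonyl carbon, directly on C4, the carbon end of the three-atom chain C4, N9, N2, while C1 and C6, the two alkene carbons of the partner, are bridged by a methylene carbon. As drawn, from left to right, this step is a 1,3-dipolar cycloaddition of a diazo compound to an alkene. The diazo molecule is an open-chain diazoacetamide: C4 is double-bonded to N9, and N9 is double-bonded to N2, with a formal positive charge on N9 and a formal negative charge on N2. Its partner is cyclopropene, a ring of three carbons that contains the C6-C1 double bond. The right side holds one bicyclic molecule. Two bonds form: C4-C6 joins the carbon end of the diazo chain to one alkene carbon, and N2-C1 joins the terminal nitrogen to the other alkene carbon. These new bonds close a ring of five atoms: C4, N9, N2, C1 and C6. C4-N9 drops to a single bond, and C6-C1 drops to a single bond. No connection between atoms is lost on the product side. In the new ring, N9 and N2 are joined by a double bond, and the product carries no formal charges. The five-membered ring and the three-membered ring share C1 and C6, so the two rings are fused. C4, C1 and C6 are stereocentres in the drawn product, each with a defined configuration. Both reaction energies are differences between the separate, relaxed molecules of the two sides, product side less reactant side; the level is B3LYP-D3(BJ)/def2-SVP in the gas phase, for geometries and harmonic frequencies too; in this class two molecules become one; each species counts as an ideal gas at 1 atm, 298.15 K. The correction of this step is +19.3 kcal/mol: its reaction energy is -56.8 kcal/mol in electronic energy and -37.5 kcal/mol in free energy. The entropy term alone comes to +15.4 kcal/mol: the product is one molecule where two moved and turned freely, and that motion is now vibration; beside the entropy term stands +3.9 kcal/mol of zero-point energy and thermal enthalpy. Across all classes, over 22,021 computed steps in which two molecules become one (none larger than 28 non-hydrogen atoms), around a median of +18.1 kcal/mol, four in five of the corrections lie from +16.1 kcal/mol to +19.7 kcal/mol; without a class to go by, the estimate is the electronic reaction energy plus 18.1 kcal/mol, give or take 2.0 kcal/mol. The margin is too narrow for some kinds of joining, though, whose correction is only about 15 kcal/mol. The 719 steps counted for this class have their median correction at +18.4 kcal/mol, and four in five of the corrections lie between +17.2 kcal/mol and +19.5 kcal/mol; this step lies inside that range. For a further step of the class: add 18.4 kcal/mol to its electronic reaction energy to obtain the one in free energy; margin 1.2 kcal/mol (how far that range reaches from its median); what the margin covers is the correction's spread, not the error of a reaction energy. On this step, by the count of molecules alone, -56.8 kcal/mol plus 18.1 kcal/mol gives -38.7 kcal/mol, 1.2 kcal/mol from the computed -37.5 kcal/mol: inside the count's margin of 2.0 kcal/mol. With the class known, -56.8 kcal/mol plus 18.4 kcal/mol comes to -38.4 kcal/mol, which leaves 0.9 kcal/mol to the computed -37.5 kcal/mol, inside the class's margin of 1.2 kcal/mol; on this step the class's rule is the closer of the two.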